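`Fc1cc(F)cc([C:8](c2cc(F)cc(F)c2)=[O+:3][O-:7])c1.[NH3:1]`

To make and to break here you have C8-N1, O7-H1 and N1-H1; check them against the reaction as drawn: `Fc1cc(F)cc([C:8](c2cc(F)cc(F)c2)=[O+:3][O-:7])c1.[NH3:1]>>Fc1cc(F)cc([C:8](c2cc(F)cc(F)c2)([O:3][OH:7])[NH2:1])c1`. As drawn, from left to right, this step is an addition of an N-H bond across a carbonyl oxide.

What do you find on the left? One molecule is the carbonyl oxide `[O-:7][O+:3]=[C:8](c1cc(F)cc(F)c1)c1cc(F)cc(F)c1`. Its carbon C8 has three neighbours: O3, through a double bond, and two ring carbons. Each of those ring carbons belongs to a benzene ring with two fluorine atoms, both meta to the ring carbon bonded to C8. O3 carries a formal positive charge and is bonded to O7, the terminal oxygen, which carries a formal negative charge. The other molecule is ammonia, `[NH3:1]`, with N1 as its nitrogen and H1 as one of its three hydrogens.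

And on the right? You have one product, `[NH2:1][C:8]([O:3][OH:7])(c1cc(F)cc(F)c1)c1cc(F)cc(F)c1`. C8-N1 forms. C8 now has four neighbours: N1, O3 and the two ring carbons. C8-O3 drops to a single bond. What happens to H1? N1-H1 breaks and O7-H1 forms: H1 passes from N1 to O7. N1 now belongs to an amino group on C8, with two hydrogens. What becomes of the formal charges? O3 and O7 carry none on the product side, and O7, bonded to O3 and H1, ends a hydroperoxy group.

By reaction energy is meant the difference between the separate, relaxed molecules of the two sides; all energies are electronic energies in the gas phase; both levels are run on one set of geometries, from B3LYP-D3(BJ)/def2-SVP. This step's reaction energy is -38.3 kcal/mol at B3LYP/def2-SVP and -43.4 kcal/mol at B3LYP-D3(BJ)/def2-SVP; that is a shift of -5.1 kcal/mol. For this class (41 counted steps), shifts run from -8.6 kcal/mol to -5.0 kcal/mol in eight cases of ten, with a median of -6.8 kcal/mol; this step, one of those counted, lies inside that span. Given a further step of the class, the reaction energy at B3LYP-D3(BJ)/def2-SVP is estimated as the one at B3LYP/def2-SVP less 6.8 kcal/mol, allowing 1.8 kcal/mol, that span's farthest reach from its median; that margin is on the change of level alone. Worked on this step, -38.3 kcal/mol less 6.8 kcal/mol makes -45.1 kcal/mol, where B3LYP-D3(BJ)/def2-SVP gives -43.4 kcal/mol, a gap of 1.7 kcal/mol, inside the margin; without the median shift the two values lie 5.1 kcal/mol apart.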